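`CC(=O)O[C:2](=[CH2:3])[CH2:8][O:7][C:4](N(C)C)=[S:1]`

An acetoxy group sits on C2 and a dimethylamino group on C4 in the reaction as drawn: `CC(=O)O[C:2](=[CH2:3])[CH2:8][O:7][C:4](N(C)C)=[S:1]>>CC(=O)O[C:2]([CH2:3][S:1][C:4](N(C)C)=[O:7])=[CH2:8]`. The step drawn here, read from left to right, is a [3,3] rearrangement of an O-allylic thiono compound to the S-allylic thiolo compound, drawn as one step. The reactant is an acetate ester whose acetoxy oxygen is attached to the alkene carbon C2. C2 carries a double bond to the terminal methylene carbon C3 and a single bond to the methylene carbon C8. C8 bears O7, and O7 is bonded to the thiocarbonyl carbon C4, whose double bond runs to S1. S1, C4, O7, C8, C2 and C3 make a chain of six atoms with a double bond at each end. The product is an isomer of the reactant: an acetate ester of the same kind, in which a sulfur atom links the carbonyl carbon C4 to the acetoxy-bearing carbon skeleton. On the product side, the new bond S1-C3 joins the two ends of the chain, and O7-C8 is gone. C4-O7 rises to a double bond, and S1-C4 drops to a single bond. C8-C2 rises to a double bond, and C2-C3 drops to a single bond. C3 and C8 each bear two hydrogens and no further substituent. The two levels differ in how the energy is computed, not in the structures: the geometries are those of B3LYP-D3(BJ)/def2-SVP; reaction energies are differences between the reactant and the product, each at its lowest located minimum; the energies are electronic, in the gas phase. For this step the calculation gives a reaction energy of -11.9 kcal/mol at M06-2X/def2-TZVP and of -13.4 kcal/mol at ωB97M-V/def2-TZVP; the shift is -1.5 kcal/mol. For this class (344 counted steps), the shift has a median of -1.4 kcal/mol, eight of ten from -1.8 kcal/mol to -1.1 kcal/mol; this step is among those counted and lies inside that span. For a further step in this class, the class's rule gives that step's reaction energy at ωB97M-V/def2-TZVP as the one at M06-2X/def2-TZVP less 1.4 kcal/mol, give or take 0.4 kcal/mol, as far as that span reaches from the median; what the margin covers is the shift's spread among the counted steps, not the error of either level. This step by the rule: -11.9 kcal/mol less 1.4 kcal/mol comes to -13.3 kcal/mol; at ωB97M-V/def2-TZVP the calculation gives -13.4 kcal/mol; the two values lie 0.1 kcal/mol apart, inside the margin.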